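Exam question: follow `CC(C)(C)[C:6]#[N+:4][N-:5]C.[CH2:9]=[O:7]>>CC(C)(C)[C:6]1=[N:4][N:5](C)[CH2:9][O:7]1` from the reactant end to the product end, and state where the transition state lies and how high the barrier is.

The reactant end holds two molecules. The first, `CC(C)(C)[C:6]#[N+:4][N-:5]C`, is built on a chain of three atoms that carry the reaction: C6, N4 and N5. C6 bears the tert-butyl group and is drawn with a triple bond to N4, which carries the formal positive charge. N5 carries the formal negative charge and the methyl group, and a single bond joins it to N4. The second molecule, `[CH2:9]=[O:7]`, has a methylene end, C9, drawn with a double bond to O7.

As drawn, from left to right, this step is a 1,3-dipolar cycloaddition of a nitrile imine to a carbonyl group.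

The drawing shows which atoms must meet. O7 has to bond to C6 and C9 has to bond to N5, so two bonds form: C6-O7 and N5-C9. Each end of the three-atom chain takes one end of the carbon-oxygen double bond. The product, `C[N:5]1[CH2:9][O:7][C:6](C(C)(C)C)=[N:4]1`, holds a ring of five atoms: C6, N4, N5, C9 and O7. In that ring C6-N4 is drawn as a double bond, O7-C9 drops to a single bond, and the formal charges are gone. N5-N4 is drawn single on both sides.

Two conventions apply to everything that comes next. The bond orders are of Wiberg's kind, in the IAO basis. The level is B3LYP-D3(BJ)/def2-SVP in the gas phase and the energies are given in electronic energy, unless something else is named; a barrier is counted from the complex of the two partners.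

The atoms to watch along the stretch are C6 and O7 on one side, N5 and C9 on the other. In the calculation, at 25% of the stretch of the path in which the bonds change the electronic energy at B3LYP-D3(BJ)/def2-SVP in the gas phase is 4.1 kcal/mol above the complex of the two partners, with C6-O7 at 2.43 Å (bond order 0.09), N5-C9 at 2.25 Å (0.24).

Where does the transition state lie? The transition state lies at 39% of the stretch of the path in which the bonds change.

How high does it stand? The transition state carries a barrier of 4.8 kcal/mol in electronic energy above the complex of the two partners at B3LYP-D3(BJ)/def2-SVP in the gas phase. Beside it stands a barrier of 3.6 kcal/mol in electronic energy above the complex of the two partners at ωB97M-V/def2-TZVP//B3LYP-D3(BJ)/def2-SVP in the gas phase.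

How far have the bond changes come at that point? Judged by how far the bond changes have come at the transition state, 23% on average (under 40% early, over 60% late), the transition state is early; the per cent of the stretch says where it lies on the way, which is another measure. The path runs in one stage.

On the other side of the transition state, the same two pairs of atoms are the ones to read again, C6 with O7 and N5 with C9. There, at 98% of the stretch of the path in which the bonds change the electronic energy at B3LYP-D3(BJ)/def2-SVP in the gas phase is 39.5 kcal/mol below the complex of the two partners, with C6-O7 at 1.50 Å (bond order 0.93), N5-C9 at 1.51 Å (0.95).

The point at 98% of that stretch is not the path's end: its energy stands 10.1 kcal/mol above the minimum at the product end of the path. The step has a reaction energy in electronic energy between the minima at the two ends of the path at B3LYP-D3(BJ)/def2-SVP in the gas phase that comes to -49.6 kcal/mol. For steps of this kind the more reliable ωB97M-V/def2-TZVP puts the reaction energy about 8 kcal/mol lower than B3LYP-D3(BJ)/def2-SVP does, which would make it about -58 kcal/mol for this step.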